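`CC(C)[C:2]1=[CH:6][C:9](=O)[C@@H:1]1Cl`

The saturated ring carbon C1 bears a chlorine and a hydrogen, its neighbour C2 bears the isopropyl group, C6 carries a hydrogen, and C9 is the carbonyl carbon. Both drawings, `CC(C)[C:2]1=[CH:6][C:9](=O)[C@@H:1]1Cl` and `CC(C)[C:2]1=[CH:6][C:9](=O)[C@H:1]1Cl`, show a four-membered ring. They are mirror images, differing only in the configuration at C1, and either enantiomer can take either path. The bond changes are common to both paths. C9-C1 breaks. C9-C6 rises to a double bond, C2-C1 rises to a double bond, and C6-C2 drops to a single bond. The ring opens to a chain in which C9 ends as the ketene carbon and C1 as the alkene carbon that bears the chlorine. The two paths go by the name of that alkene: the E-alkene path is `CC(C)[C:2]1=[CH:6][C:9](=O)[C@@H:1]1Cl>>CC(C)/[C:2]([CH:6]=[C:9]=O)=[CH:1]\Cl` and the Z-alkene path is `CC(C)[C:2]1=[CH:6][C:9](=O)[C@H:1]1Cl>>CC(C)/[C:2]([CH:6]=[C:9]=O)=[CH:1]/Cl`.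

The forecaster reasoned that the opening would be conrotatory, with hydrogen and chlorine on C1 rotating in the same sense. It reasoned that the real choice would be whether the chlorine swings outward or inward. The forecaster pictured the chlorine turning outward on the E-alkene path and inward on the Z-alkene path. Inward rotation was expected to carry the halogen close to the ketene fragment and the hydrogen on C6, whereas outward rotation would ask this only of the small hydrogen. The forecaster argued that the lone pairs of chlorine would also favour the outward turn, where a filled orbital would avoid the occupied orbital of the breaking bond and could mix with the empty one. The forecaster thought that the isopropyl group and the carbonyl would treat both paths alike. The forecaster expected that the E-alkene path would have the lower barrier, and it guessed a figure for the gap.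

Unless something else is named, an energy here is an electronic energy at ωB97M-V/def2-TZVP on geometries from B3LYP-D3(BJ)/def2-SVP in the gas phase, and a barrier is counted from the reactant at its lowest located minimum. For the direction of the fork, the blind forecast that the E-alkene path would have the lower barrier holds: the barrier in electronic energy above the reactant at its lowest located minimum at ωB97M-V/def2-TZVP//B3LYP-D3(BJ)/def2-SVP in the gas phase on the E-alkene path, 25.4 kcal/mol, is lower than that on the Z-alkene path, 35.4 kcal/mol. The blind forecast of 5.0 kcal/mol for the gap by which the E-alkene path would lie below the other, both barriers taken in electronic energy above the reactant at its lowest located minimum at ωB97M-V/def2-TZVP//B3LYP-D3(BJ)/def2-SVP in the gas phase, came out 5.0 kcal/mol too small.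

The E-alkene path is favoured over the Z-alkene path, of the paths computed; the barrier in electronic energy above the reactant at its lowest located minimum at ωB97M-V/def2-TZVP//B3LYP-D3(BJ)/def2-SVP in the gas phase of the E-alkene path lies 10.0 kcal/mol below that of the Z-alkene path. What sets the two saddle points apart? The bond orders are of Wiberg's kind, in the IAO basis and the charges are IAO charges, at B3LYP-D3(BJ)/def2-SVP. Position along the path comes first: the E-alkene transition state is central, and the Z-alkene transition state is late. At the ketene end of the breaking bond, the charge on C9 at the E-alkene transition state, 0.39 e, is more negative than that at the Z-alkene transition state, 0.42 e. Toward the alkene end of that bond, the charge on C1 at the Z-alkene transition state, -0.27 e, and that at the E-alkene transition state, -0.25 e, are about the same. Each path ends at its open-chain alkene, and for these two endpoints the reaction energy in electronic energy between the separate, relaxed molecules of the two sides at ωB97M-V/def2-TZVP//B3LYP-D3(BJ)/def2-SVP in the gas phase on the E-alkene path, 1.6 kcal/mol, is higher than that on the Z-alkene path, -0.7 kcal/mol. Last comes the pair of barriers at the level that supplied the geometries: the barrier in electronic energy above the reactant at its lowest located minimum at B3LYP-D3(BJ)/def2-SVP in the gas phase on the E-alkene path, 22.5 kcal/mol, is lower than that on the Z-alkene path, 33.4 kcal/mol.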